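Which end of this nitrile oxide bonds to which alkene carbon, and what barrier does each pairing come to?

Let us start with the two molecules as drawn, `Br[C:9]#[N+:3][O-:4]` and `CN(C)C(=O)[CH:2]=[C:8](C)C`. In the nitrile oxide, C9 carries the bromine and is triply bonded to N3, and N3 is bonded to O4. O4 has the formal negative charge and N3 the formal positive one. In the alkene, C2 holds one hydrogen and the dimethylcarbamoyl group. Its double-bond partner C8 holds two methyl groups and no hydrogen. So the two alkene carbons look quite different, while the dipole has a carbon end with bromine on it and a bare oxygen end.

Each end of the dipole has to find one alkene carbon, and there are two ways to pair them. One way is `Br[C:9]#[N+:3][O-:4].CN(C)C(=O)[CH:2]=[C:8](C)C>>CN(C)C(=O)[C@H:2]1[C:9](Br)=[N:3][O:4][C:8]1(C)C`, where C9-C2 forms and O4-C8 forms. We call this the dimethylcarbamoyl-bearing carbon at carbon path, as the carbon with that group ends up bonded to the dipole's carbon. The other way is `Br[C:9]#[N+:3][O-:4].CN(C)C(=O)[CH:2]=[C:8](C)C>>CN(C)C(=O)[C@@H:2]1[O:4][N:3]=[C:9](Br)[C:8]1(C)C`, where C9-C8 forms and O4-C2 forms. This is the dimethylcarbamoyl-bearing carbon at oxygen path. Either way two bonds form, a ring of five atoms closes, the triple bond between C9 and N3 drops to a double bond, and the double bond between C2 and C8 drops to a single bond.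

What should one expect from the structures alone? The forecaster reasoned that C9 would have to approach closely and would push its bromine into the two methyl groups on C8. It reasoned that C2 would receive C9 more easily with only a hydrogen and the flat amide group on it. The small oxygen end was thought to be able to tolerate the two methyl groups. The forecaster also argued that the amide group would draw density out of the alkene and leave its empty orbital concentrated on C8. It expected the dipole's filled orbital to be richer on oxygen, though it was mistaken in thinking that the bromine pulls density that way, as the bromine's inductive pull is towards the carbon end. The forecaster expected that the path pairing C9 with C2 and O4 with C8 would have the lower barrier. The forecaster judged that the two effects would reinforce each other and that the gap would be clear, not marginal.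

What follows is electronic energy at ωB97M-V/def2-TZVP on geometries from B3LYP-D3(BJ)/def2-SVP in the gas phase, with each barrier counted from the separated molecules, wherever nothing else is named. On the two barriers as computed, the blind forecast that the dimethylcarbamoyl-bearing carbon at carbon path would have the lower barrier holds: the barrier in electronic energy above the separated molecules at ωB97M-V/def2-TZVP//B3LYP-D3(BJ)/def2-SVP in the gas phase on the dimethylcarbamoyl-bearing carbon at oxygen path, 11.5 kcal/mol, is higher than that on the dimethylcarbamoyl-bearing carbon at carbon path, 9.3 kcal/mol. The blind forecast of 3.5 kcal/mol for the gap by which the dimethylcarbamoyl-bearing carbon at carbon path would lie below the other, both barriers taken in electronic energy above the separated molecules at ωB97M-V/def2-TZVP//B3LYP-D3(BJ)/def2-SVP in the gas phase, came out 1.3 kcal/mol too large, which counts as a hit. In the calculation, the barrier in electronic energy above the separated molecules at ωB97M-V/def2-TZVP//B3LYP-D3(BJ)/def2-SVP in the gas phase of the dimethylcarbamoyl-bearing carbon at carbon path lies 2.2 kcal/mol below that of the dimethylcarbamoyl-bearing carbon at oxygen path. The dimethylcarbamoyl-bearing carbon at carbon path is favoured over the dimethylcarbamoyl-bearing carbon at oxygen path, of the paths computed.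

What do the two transition states look like? Charges are IAO charges and bond orders are Wiberg bond orders in the IAO basis, at B3LYP-D3(BJ)/def2-SVP. At both, the reacting atoms form a ring of five atoms, and the arrangement is s-cis: the oxygen of the non-reacting carbonyl group on C2 stands on the same side of its bond to C2 as the double bond between C2 and C8. As to their place on the path, the transition state is early in both paths. The two paths are about the same in the mean share of their change in bond order that the two forming bonds have made, the charge on C9 and the charge on O4, all at the transition state.

Now for what differs. Each pair of forming bonds has its own synchronicity, and the synchronicity at the transition state of the dimethylcarbamoyl-bearing carbon at oxygen path, 0.83, is smaller than that at the transition state of the dimethylcarbamoyl-bearing carbon at carbon path, 0.92. The alkene carbons carry charges of their own as well. The dimethylcarbamoyl-bearing carbon at carbon path has a charge of -0.23 e on C2 at the transition state of the dimethylcarbamoyl-bearing carbon at carbon path and a charge of 0.12 e on C8. The dimethylcarbamoyl-bearing carbon at oxygen path has a charge of -0.17 e on C2 at the transition state of the dimethylcarbamoyl-bearing carbon at oxygen path and a charge of 0.06 e on C8.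

Each path then runs on to its own ring, `CN(C)C(=O)[C@H]1C(Br)=NOC1(C)C` on the one and `CN(C)C(=O)[C@@H]1ON=C(Br)C1(C)C` on the other. For these two products, the reaction energy in electronic energy between the separate, relaxed molecules of the two sides at ωB97M-V/def2-TZVP//B3LYP-D3(BJ)/def2-SVP in the gas phase on the dimethylcarbamoyl-bearing carbon at carbon path, -58.7 kcal/mol, is lower than that on the dimethylcarbamoyl-bearing carbon at oxygen path, -55.6 kcal/mol. For a second reading of the pair of barriers, the barrier in electronic energy above the separated molecules at B3LYP-D3(BJ)/def2-SVP in the gas phase on the dimethylcarbamoyl-bearing carbon at carbon path, 3.9 kcal/mol, is lower than that on the dimethylcarbamoyl-bearing carbon at oxygen path, 5.6 kcal/mol.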